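Start with the lactone as drawn, `CC(=O)c1ccc([C:5]2=[CH:9][CH2:4][C:8](=O)[O:3][CH2:7]2)cc1`. C5 carries the para-acetylphenyl group and is double-bonded to C9. C7 is a methylene group next to C5, and it bears the ring oxygen O3. C4 is the other methylene group, set between C9 and the carbonyl carbon C8. That makes a six-membered ring of C5, C9, C4, C8, O3 and C7.

The two bonds that break are C4-C8 and C7-O3. C8 and O3 leave as carbon dioxide, `O=C=O`. C8-O3 rises to a double bond, C4-C9 rises to a double bond, C5-C7 rises to a double bond, and C9-C5 drops to a single bond, which leaves the diene `C=CC(=C)c1ccc(C(C)=O)cc1`.

As drawn, from left to right, this step is a retro-hetero-Diels-Alder loss of carbon dioxide from a 3,6-dihydro-2-pyranone to a diene.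

What should a chemist with only the drawing guess for the cost of this? The forecaster reasoned that two strong sigma bonds must loosen at once. It thought that conjugation of the new diene with the aryl ring should ease the climb somewhat. For the balance of the step, the forecaster argued that two sigma bonds would be traded for the second carbonyl pi bond of carbon dioxide plus the diene pi bond and its conjugation. It reasoned that a stable fragment like carbon dioxide should keep the change close to thermoneutral. It expected the step to end mildly uphill in electronic energy.

Unless something else is named, an energy here is an electronic energy at ωB97M-V/def2-TZVP on geometries from B3LYP-D3(BJ)/def2-SVP in the gas phase, and a barrier is counted from the reactant at its lowest located minimum. For the climb to the saddle point, the calculation arrives at a barrier in electronic energy above the reactant at its lowest located minimum at ωB97M-V/def2-TZVP//B3LYP-D3(BJ)/def2-SVP in the gas phase that comes to 46.0 kcal/mol. The blind forecast of 38.0 kcal/mol for the barrier in electronic energy above the reactant at its lowest located minimum at ωB97M-V/def2-TZVP//B3LYP-D3(BJ)/def2-SVP in the gas phase lies 8.0 kcal/mol under the calculated value. The whole step carries a 1.9 kcal/mol reaction energy in electronic energy between the separate, relaxed molecules of the two sides at ωB97M-V/def2-TZVP//B3LYP-D3(BJ)/def2-SVP in the gas phase. Turning to the products, the blind forecast of 8.0 kcal/mol for the reaction energy in electronic energy between the separate, relaxed molecules of the two sides at ωB97M-V/def2-TZVP//B3LYP-D3(BJ)/def2-SVP in the gas phase lies 6.1 kcal/mol over the calculated value.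

A practical chemist will want to know what the barrier looks like in other kinds of energy. Zero-point energy is the vibrational energy a molecule keeps even at absolute zero, which a bare electronic energy leaves out. With that term included, the calculation arrives at a barrier in electronic energy with zero-point energy above the reactant at its lowest located minimum at ωB97M-V/def2-TZVP//B3LYP-D3(BJ)/def2-SVP in the gas phase that comes to 43.4 kcal/mol. The next kind along is enthalpy, with a barrier in enthalpy above the reactant at its lowest located minimum at ωB97M-V/def2-TZVP//B3LYP-D3(BJ)/def2-SVP in the gas phase that comes to 43.5 kcal/mol. Free energy comes next, with a barrier in free energy (harmonic, 1 atm) above the reactant at its lowest located minimum at ωB97M-V/def2-TZVP//B3LYP-D3(BJ)/def2-SVP in the gas phase that comes to 43.6 kcal/mol. Treating the low modes separately gives a barrier in free energy (low modes after Grimme, 1 atm) above the reactant at its lowest located minimum at ωB97M-V/def2-TZVP//B3LYP-D3(BJ)/def2-SVP in the gas phase that comes to 43.5 kcal/mol. The other standard state gives a barrier in free energy (harmonic, 1 M) above the reactant at its lowest located minimum at ωB97M-V/def2-TZVP//B3LYP-D3(BJ)/def2-SVP in the gas phase that comes to 43.6 kcal/mol and a barrier in free energy (low modes after Grimme, 1 M) above the reactant at its lowest located minimum at ωB97M-V/def2-TZVP//B3LYP-D3(BJ)/def2-SVP in the gas phase that comes to 43.5 kcal/mol. At the level of the geometries, going from electronic energy to free energy (low modes after Grimme, 1 atm) at B3LYP-D3(BJ)/def2-SVP in the gas phase lowers the barrier, counted from the reactant at its lowest located minimum, by 2.5 kcal/mol.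

Now keep the structures fixed and change only the method. On the geometries optimised at B3LYP-D3(BJ)/def2-SVP, the saddle point's and those of the minima on both sides, the barrier in electronic energy above the reactant at its lowest located minimum in the gas phase comes to 41.2 kcal/mol at B3LYP-D3(BJ)/def2-SVP, 38.0 kcal/mol at B3LYP-D3(BJ)/def2-TZVP, 49.3 kcal/mol at M06-2X/6-31G(d), 47.6 kcal/mol at M06-2X/def2-TZVP and 46.0 kcal/mol at ωB97M-V/def2-TZVP. Set against the geometry's own level, going from B3LYP-D3(BJ)/def2-SVP to B3LYP-D3(BJ)/def2-TZVP//B3LYP-D3(BJ)/def2-SVP, in electronic energy in the gas phase, lowers the barrier, counted from the reactant at its lowest located minimum, by 3.2 kcal/mol. On the same comparison, going from B3LYP-D3(BJ)/def2-SVP to M06-2X/6-31G(d)//B3LYP-D3(BJ)/def2-SVP, in electronic energy in the gas phase, raises the barrier, counted from the reactant at its lowest located minimum, by 8.1 kcal/mol, and going from B3LYP-D3(BJ)/def2-SVP to M06-2X/def2-TZVP//B3LYP-D3(BJ)/def2-SVP, in electronic energy in the gas phase, raises the barrier, counted from the reactant at its lowest located minimum, by 6.3 kcal/mol.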